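How high is the barrier when a nitrile oxide carrying bromine meets a carbonyl group, and what margin do I keep for a further step of this class? Let us begin with the drawing and the groups on its reacting atoms: `Br[C:7]#[N+:4][O-:5].CC[C:2](C(F)F)=[O:3]>>CC[C@:2]1(C(F)F)[O:5][N:4]=[C:7](Br)[O:3]1`. The step drawn here, read from left to right, is a 1,3-dipolar cycloaddition of a nitrile oxide to a carbonyl group. On the left stands the nitrile oxide. Its carbon, C7, bears a bromine atom and a triple bond to N4; N4 carries the formal positive charge, and O5, bonded to N4, carries the formal negative charge. Beside it stands a ketone whose carbonyl carbon, C2, bears an ethyl group and a difluoromethyl group, with O3 as the carbonyl oxygen. The two fluorine atoms stand on the carbon next to C2, and the ethyl group reaches C2 through its methylene carbon. Two bonds form between the molecules. C7-O3 forms, from the nitrile oxide's carbon to the carbonyl oxygen, and O5-C2 forms, from its oxygen to the carbonyl carbon. C7-N4 drops to a double bond, and O3-C2 drops to a single bond. The product has a new five-membered ring of C2, O5, N4, C7 and O3, and its formal charges are gone: C2 now bears two ring oxygens beside its ethyl and difluoromethyl groups, and C7 bears bromine, O3 and N4. The two barriers are taken from the separated molecules; one level serves throughout, B3LYP-D3(BJ)/def2-SVP, for geometries and harmonic frequencies too; free energies are for ideal gases at 1 atm each, 298.15 K; in this class two molecules meet at the saddle point. A Gibbs free energy of activation adds to the electronic barrier the changes in zero-point energy, thermal enthalpy and, times minus the temperature, entropy. This step has an electronic barrier of 7.2 kcal/mol; in free energy it stands at 20.8 kcal/mol: a correction of +13.6 kcal/mol. Taken alone the entropy term amounts to +13.7 kcal/mol; joining two freely moving molecules into one unit at the saddle point trades translation and rotation for vibration. With 74 of the class's steps counted the median correction is +13.8 kcal/mol; four in five range from +12.7 kcal/mol to +14.8 kcal/mol; the step told here lies inside that range. A margin of 1.1 kcal/mol around the electronic barrier plus 13.8 kcal/mol took in at least four in five of these steps: keep it for a further step. On this step the rule predicts 21.0 kcal/mol, the calculation finds 20.8 kcal/mol, 0.2 kcal/mol away, inside the margin.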